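Student: In this step, `CC(C)(C)O[C@@:4]1(C)[CH2:1][CH:7]=[N:6]1>>CC(C)(C)O/[C:4](C)=[N:6]/[CH:7]=[CH2:1]`, what happens to the ring, and how high is the barrier?

Tutor: Start with the drawing. C4 carries a methyl group and a tert-butoxy group, and it is bonded to N6. C1 is a methylene carbon joined to C4 and C7, and C7 bears one hydrogen and a double bond to N6. The drawn ring has four atoms.

The step drawn here, read from left to right, is a four-electron ring opening of a 1-azetine.

Now compare the two sides. C1-C4 breaks. C1-C7 rises to a double bond, N6-C4 rises to a double bond, and C7-N6 drops to a single bond. Do these changes run in one stretch or in separate stages? Which end of the breaking bond takes up electron density? And how long is that bond at the saddle point?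

Take the length. The path starts with C1-C4 at 1.58 Å at the reactant end of the path and reaches C1-C4 at 2.09 Å at the transition state. The bond orders are of Wiberg's kind, in the IAO basis and the charges are IAO charges, at B3LYP-D3(BJ)/def2-SVP. How far has the breaking bond come on that measure? C1-C4 has covered 48% of the way to its product bond order at the transition state. The other three bonds stand as follows: the saddle point holds C1-C7 with a bond order of 1.31, N6-C4 with a bond order of 1.19 and C7-N6 with a bond order of 1.61.

Next, the two ends of the breaking bond. The calculation has a charge of -0.31 e on C1 at the reactant end of the path, then a charge of -0.41 e on C1 at the transition state. C4 shows a charge of 0.34 e on C4 at the reactant end of the path, then a charge of 0.37 e on C4 at the transition state.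

Where does the saddle point lie between the two ends of the step? The transition state is central. And the question of stages? Along the path the bonds change in one stage.

That leaves the height of the climb. Energies are given in enthalpy at ωB97M-V/def2-TZVP//B3LYP-D3(BJ)/def2-SVP in the gas phase, unless something else is named, and a barrier is counted from the reactant at its lowest located minimum. The ring opening needs a 22.2 kcal/mol barrier in enthalpy above the reactant at its lowest located minimum at ωB97M-V/def2-TZVP//B3LYP-D3(BJ)/def2-SVP in the gas phase. And where does the step end? Its two sides are separated by a reaction energy of -17.0 kcal/mol in enthalpy between the separate, relaxed molecules of the two sides at ωB97M-V/def2-TZVP//B3LYP-D3(BJ)/def2-SVP in the gas phase.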